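`C[CH:9]=[CH2:3].N[CH2:5][CH2:8]O`

Two new bonds have to be made, C9-H5 and C3-H8, and two have to be broken, H5-C5 and H8-C8. C8-C5 rises to a double bond, and C9-C3 drops to a single bond. Read off the drawn structures, `N[CH2:5][CH2:8]O` hands H5 and H8 to `[CH2:3]=[CH:9]C`, and that leaves `C[CH2:9][CH3:3]` beside `N/[CH:5]=[CH:8]/O`. H5 comes from the carbon that bears the nitrogen, H8 from the carbon that bears the oxygen. At the saddle point the reacting atoms form a ring of six atoms: C9, H5, C5, C8, H8 and C3.

What must be known before any barrier is quoted? The level at which the structures were found, to begin with. The saddle point and the minima on both sides were optimised at B3LYP-D3(BJ)/def2-SVP, in the gas phase. Every other level is a single point on those geometries. Two questions remain open. How far does the barrier differ from level to level? And what does each level give for the energy between the two sides? Energies are given in electronic energy at B3LYP-D3(BJ)/def2-SVP in the gas phase, unless something else is named, and a barrier is counted from the separated molecules.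

The differences come before the heights. One level shares its basis set with the geometry's own level, and it is the one to ask about at the start. Going from B3LYP-D3(BJ)/def2-SVP to B3LYP/def2-SVP//B3LYP-D3(BJ)/def2-SVP, in electronic energy in the gas phase, raises the barrier, counted from the separated molecules, by 5.6 kcal/mol. Two levels remain, and each differs from the geometry's own level in both functional and basis set. What does the step of going to the first of them amount to? Going from B3LYP-D3(BJ)/def2-SVP to M06-2X/def2-TZVP//B3LYP-D3(BJ)/def2-SVP, in electronic energy in the gas phase, raises the barrier, counted from the separated molecules, by 9.2 kcal/mol. The same question goes to the second. Going from B3LYP-D3(BJ)/def2-SVP to ωB97M-V/def2-TZVP//B3LYP-D3(BJ)/def2-SVP, in electronic energy in the gas phase, raises the barrier, counted from the separated molecules, by 9.9 kcal/mol.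

A difference needs a starting value, and a sceptic asks for each height by name. The reference is a 45.3 kcal/mol barrier in electronic energy above the separated molecules at B3LYP-D3(BJ)/def2-SVP in the gas phase. Taken in the same order, the next entry is a 50.9 kcal/mol barrier in electronic energy above the separated molecules at B3LYP/def2-SVP//B3LYP-D3(BJ)/def2-SVP in the gas phase. The calculation then brings a 54.5 kcal/mol barrier in electronic energy above the separated molecules at M06-2X/def2-TZVP//B3LYP-D3(BJ)/def2-SVP in the gas phase. The remaining level gives a 55.1 kcal/mol barrier in electronic energy above the separated molecules at ωB97M-V/def2-TZVP//B3LYP-D3(BJ)/def2-SVP in the gas phase.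

That leaves the second question, the balance between `C=CC` with `NCCO` and `CCC` with `N/C=C/O`. What does it come to at the geometry's own level? The answer is a reaction energy in electronic energy between the separate, relaxed molecules of the two sides at B3LYP-D3(BJ)/def2-SVP in the gas phase that comes to -4.3 kcal/mol. The other levels must each be asked as well. The computed value for the next is a reaction energy in electronic energy between the separate, relaxed molecules of the two sides at B3LYP/def2-SVP//B3LYP-D3(BJ)/def2-SVP in the gas phase that comes to -4.6 kcal/mol. Then there is a reaction energy in electronic energy between the separate, relaxed molecules of the two sides at M06-2X/def2-TZVP//B3LYP-D3(BJ)/def2-SVP in the gas phase that comes to -2.1 kcal/mol. The list closes with a reaction energy in electronic energy between the separate, relaxed molecules of the two sides at ωB97M-V/def2-TZVP//B3LYP-D3(BJ)/def2-SVP in the gas phase that comes to -1.9 kcal/mol.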